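What can be read before any energy enters? The reaction as drawn is `C/[N:1]=[C:4](\C(F)(F)F)[CH-:2][N+:5]#[C:8]C1CCCC1>>C[n:1]1[c:4](C(F)(F)F)[cH:2][n:5][c:8]1C1CCCC1`. N1 carries a methyl group and is drawn double-bonded to C4. C4 carries the trifluoromethyl group and is joined to C2, which bears the formal negative charge. C2 is bonded to N5, which bears the formal positive charge and is triple-bonded to C8. C8 carries the cyclopentyl group. The one bond drawn as new is C8-N1, and it closes a ring through C4, C2 and N5.

The step drawn here, read from left to right, is a ring closure of a C-imidoyl nitrile ylide to an imidazole.

What has to be known next? How high is the saddle point of this step, and is that height a single figure or several? Which kind of energy is being quoted, and from which starting point?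

Here the level is ωB97M-V/def2-TZVP//B3LYP-D3(BJ)/def2-SVP in the gas phase, energies are told in electronic energy and a barrier is measured from the reactant at its lowest located minimum, save where something else is named. Taken that way, the step has a 0.5 kcal/mol barrier at ωB97M-V/def2-TZVP//B3LYP-D3(BJ)/def2-SVP in the gas phase, in electronic energy, above the reactant at its lowest located minimum.

Is the bare electronic energy enough? Zero-point energy is the vibrational energy that a molecule keeps even in its lowest vibrational state. With that term the step has a 0.2 kcal/mol barrier at ωB97M-V/def2-TZVP//B3LYP-D3(BJ)/def2-SVP in the gas phase, in electronic energy with zero-point energy, above the reactant at its lowest located minimum. Going from electronic energy to electronic energy with zero-point energy at B3LYP-D3(BJ)/def2-SVP in the gas phase moves the barrier, counted from the reactant at its lowest located minimum, by 0.3 kcal/mol: the two values count as about the same.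

And enthalpy? The sign needs a careful eye here, and the step has a -0.3 kcal/mol barrier at ωB97M-V/def2-TZVP//B3LYP-D3(BJ)/def2-SVP in the gas phase, in enthalpy, above the reactant at its lowest located minimum. Going from electronic energy to enthalpy at B3LYP-D3(BJ)/def2-SVP in the gas phase moves the barrier, counted from the reactant at its lowest located minimum, by 0.8 kcal/mol: the two values count as about the same.

Free energy is the next thing to check, and the step has a 1.6 kcal/mol barrier at ωB97M-V/def2-TZVP//B3LYP-D3(BJ)/def2-SVP in the gas phase, in free energy (harmonic, 1 atm), above the reactant at its lowest located minimum. Going from electronic energy to free energy (harmonic, 1 atm) at B3LYP-D3(BJ)/def2-SVP in the gas phase raises the barrier, counted from the reactant at its lowest located minimum, by 1.1 kcal/mol.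

Does the treatment of the low modes move that figure? The calculation has a 1.1 kcal/mol barrier at ωB97M-V/def2-TZVP//B3LYP-D3(BJ)/def2-SVP in the gas phase, in free energy (low modes after Grimme, 1 atm), above the reactant at its lowest located minimum. Going from electronic energy to free energy (low modes after Grimme, 1 atm) at B3LYP-D3(BJ)/def2-SVP in the gas phase moves the barrier, counted from the reactant at its lowest located minimum, by 0.6 kcal/mol: the two values count as about the same.

And what of the standard state? One count stands at a 1.6 kcal/mol barrier at ωB97M-V/def2-TZVP//B3LYP-D3(BJ)/def2-SVP in the gas phase, in free energy (harmonic, 1 M), above the reactant at its lowest located minimum. The other stands at a 1.1 kcal/mol barrier at ωB97M-V/def2-TZVP//B3LYP-D3(BJ)/def2-SVP in the gas phase, in free energy (low modes after Grimme, 1 M), above the reactant at its lowest located minimum.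

One question remains: from where is all this counted? So far the count began at the reactant in its lowest minimum. The minimum at the reactant end of the path is a starting point of its own. From that end, the step has a 0.7 kcal/mol barrier at ωB97M-V/def2-TZVP//B3LYP-D3(BJ)/def2-SVP in the gas phase, in electronic energy, above the minimum at the reactant end of the path.

Where does the step lead? The step has a reaction energy of -57.4 kcal/mol at B3LYP-D3(BJ)/def2-SVP in the gas phase, in electronic energy, between the minima at the two ends of the path. The calculation returns a reaction energy of -64.9 kcal/mol at ωB97M-V/def2-TZVP//B3LYP-D3(BJ)/def2-SVP in the gas phase, in electronic energy, between the minima at the two ends of the path.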